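Look at what sits on the reacting atoms in the reaction as drawn: `[CH-:5]=[NH2+:3].CC(O)C(N)[CH3:2]>>CC(O)C(N)[CH2:2][CH2:5][NH2:3]`. Its class: steps of two public data sets, computed anew, in which bonds between the same elements form, break and change their order in the same pattern.

Let us read the left side together. What is the small partner? It has two heavy atoms, C5 and N3, joined by a double bond. C5 carries one hydrogen and a formal negative charge, and N3 carries two hydrogens and a formal positive charge.

And the other partner? It is an open-chain amino alcohol with four carbons and no formal charge. Its reacting carbon, C2, is a terminal methyl carbon, and H2 is one of the three hydrogens on it. The neighbour of C2 is the carbon that bears the amino group. Next along the chain comes the carbon that bears the hydroxyl group, and a second methyl group closes the chain. You will find no label on either of these two groups, and both stand unchanged on the right side.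

Which bonds must change? Compare the two sides. C2-H2 breaks, C5-H2 forms and C2-C5 forms, all in the same step. C5-N3 drops to a single bond.

What does the saddle point look like? There, C2, C5 and H2 form a ring of three atoms, and C5-N3 lies outside that ring.

What is new in the product? It is an uncharged open chain of five carbons, now with a primary amino group at its end. C2 has become a methylene carbon bound to C5, and C5 is a methylene carbon that bears the former H2 and N3.

Gas phase, electronic energies, barriers from the separated molecules; the geometries come from B3LYP-D3(BJ)/def2-SVP. At M06-2X/def2-TZVP this step's barrier is 41.9 kcal/mol, at ωB97M-V/def2-TZVP 42.9 kcal/mol: a move by +1.0 kcal/mol. The 48 steps of its class computed alike show +1.0 kcal/mol in the median for that change, eight of ten between +0.1 kcal/mol and +1.9 kcal/mol: this step lies inside that span. Add the class's median to a barrier at M06-2X/def2-TZVP: in eight of ten or more of these steps the sum lay within 0.9 kcal/mol of the barrier at ωB97M-V/def2-TZVP; on a next step of the class allow for as much. For this step too the sum came within the allowance: 42.9 kcal/mol, 0.0 kcal/mol from its barrier at ωB97M-V/def2-TZVP; taken as it is, the barrier at M06-2X/def2-TZVP misses that at ωB97M-V/def2-TZVP by 1.0 kcal/mol; this step is itself among the 48 steps counted.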